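Start with the groups around the reacting atoms in this step: `CC(=O)OC[CH2:3][C:7](=O)[CH:8]=[N+:1]=[N-:9]>>CC(=O)OC[CH2:3][CH:8]=[C:7]=O.[N:1]#[N:9]`. The step drawn here, read from left to right, is a Wolff rearrangement.

What do you see on the left? One molecule, an open chain. At one end stands an acetate ester, whose single-bonded oxygen is joined to a methylene carbon. That methylene is joined to C3, a second methylene. C3 is bonded to C7, the ketone carbon, which carries a double bond to its oxygen. On its other side C7 is bonded to C8. And what sits on C8? One hydrogen and the diazo group: C8 is double-bonded to N1, and N1 is double-bonded to N9. N1 carries the formal positive charge, N9 the formal negative charge. The three reacting carbons therefore lie in a row, C3, C7, C8, with the ketone oxygen on the middle one and the two nitrogens on the end one.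

Which bonds change? C8-N1 breaks, and N1 and N9 are then a molecule of their own. N1-N9 rises to a triple bond, which makes that molecule dinitrogen. C3-C7 breaks. C3-C8 forms. C7-C8 rises to a double bond.

What is new on the right? The chain now ends in a ketene: C8 bears C3, one hydrogen and a double bond to C7, and C7 bears its oxygen and no other group. The acetate ester keeps all its bonds as drawn.

Both barriers count from the reactant at its lowest located minimum, at B3LYP-D3(BJ)/def2-SVP in the gas phase, with geometries and harmonic frequencies of that level; in this class one molecule passes through the saddle point. The energy that vibrations keep at absolute zero, the zero-point energy, differs between starting point and saddle point: that difference is added. This reaction's barrier: 44.8 kcal/mol in electronic energy, 40.7 kcal/mol with zero-point energy; the correction is -4.1 kcal/mol. In the 104 reactions counted for this class the median correction is -3.6 kcal/mol, four in five from -3.9 kcal/mol to -3.3 kcal/mol. Among these reactions a correction of -3.6 kcal/mol brought the electronic barrier to the one with zero-point energy, within a margin of 0.3 kcal/mol, in at least four cases in five. Here: 41.2 kcal/mol with the median correction, 40.7 kcal/mol by the calculation: 0.5 kcal/mol apart, outside the margin. This step's electronic barrier is better taken from ωB97M-V/def2-TZVP, which on the same geometries gives 33.2 kcal/mol.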